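The question is which bonds change in the step `[H]/N=[C:1](\[O:5]N)[NH:3][CH:6]=C>>N=[C:1]=[NH:3].C=[CH:6][O:5]N`, and how high its barrier stands.

C6-O5 has to be made, and N3-C6 and C1-O5 have to be broken. Its class: steps of two public data sets, computed anew, in which bonds between the same elements form, break and change their order in the same pattern.

The reactant `[H]/N=[C:1](/[NH:3][CH:6]=C)[O:5]N` is a single open-chain molecule, an isourea. Its central carbon, C1, has three neighbours: an imine nitrogen with one hydrogen, drawn with a double bond to C1; the oxygen O5; and the nitrogen N3. O5 is a bridge of two single bonds between C1 and an amino group, and that amino group takes no part in the bond changes. N3 bears one hydrogen and links C1 to C6 by single bonds. C6 is the inner carbon of a vinyl group: it bears one hydrogen and a double bond to a terminal methylene carbon.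

O5 thus changes its carbon partner, from C1 to C6, and the vinyl group changes its heteroatom partner, from N3 to O5. No bond to hydrogen changes. One molecule enters the step and two leave it. At the calculated saddle point the reacting atoms C1, O5, C6 and N3 form a ring of four atoms.

One product is the parent carbodiimide `N=[C:1]=[NH:3]`: N3-C1 rises to a double bond, and C1 now bears two double bonds, one to N3 and one to the imine nitrogen. The other is the vinyl ether of hydroxylamine `C=[CH:6][O:5]N`, in which the new bond C6-O5 places O5 between the vinyl group and the amino group.

Both barriers are electronic energies in the gas phase, counted from the minimum at the reactant end of the path, on geometries from B3LYP-D3(BJ)/def2-SVP. -0.2 kcal/mol: by so much this step's barrier moves from B3LYP/def2-SVP, 83.9 kcal/mol, to B3LYP-D3(BJ)/def2-SVP, 83.7 kcal/mol. Among the 143 steps of its class computed alike the median move is -0.3 kcal/mol; between -1.0 kcal/mol and +0.3 kcal/mol lie eight of ten: this step lies inside that span. Between B3LYP/def2-SVP and B3LYP-D3(BJ)/def2-SVP the class's median move is small, -0.3 kcal/mol: on a next step of this class computed alike it is the allowance that counts: 0.7 kcal/mol around the barrier at B3LYP/def2-SVP with the median added, as in eight of ten or more of these steps. On this step itself 83.9 kcal/mol with the median added gives 83.6 kcal/mol, 0.1 kcal/mol from the 83.7 kcal/mol at B3LYP-D3(BJ)/def2-SVP: within that allowance; taken as it is, the barrier at B3LYP/def2-SVP misses that at B3LYP-D3(BJ)/def2-SVP by 0.2 kcal/mol; this step is itself among the 143 steps counted.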